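`COC(=O)[C@@:8]12C[C@@H](C3CC3)[C@@H:7]([CH:4]=[CH:1]1)[O:6][C:2]2=O`

A methyl ester group sits on C8 and a cyclopropyl group sits on the ring carbon next to C7 in the reaction `COC(=O)[C@@:8]12C[C@@H](C3CC3)[C@@H:7]([CH:4]=[CH:1]1)[O:6][C:2]2=O>>COC(=O)[C:8]1=[CH:1][CH:4]=[CH:7][C@H](C2CC2)C1.O=[C:2]=[O:6]`. The step drawn here, read from left to right, is a retro-Diels-Alder loss of carbon dioxide from the bicyclic adduct of a 2-pyrone and an alkene. In the reactant, C8 is a quaternary bridgehead carbon: its four neighbours are the ester carbonyl carbon, a ring methylene, the alkene carbon C1 and the lactone carbonyl carbon C2. C7 is the other bridgehead; it carries one hydrogen and is bonded to the ring oxygen O6, to the alkene carbon C4 and to the methine carbon that bears the cyclopropyl group. Three bridges of two atoms each join the bridgeheads. One is the alkene unit of C1 and C4, whose carbons each carry one hydrogen and no further substituent. The second is the lactone unit of C2 and O6, with C2 also carrying a doubly bonded oxygen. The third is the saturated unit of the methylene and the methine carbon; the methylene stands on C8 and the methine carbon on C7.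

Two bonds break in this step: C8-C2 and C7-O6. These are the two bonds that tie the lactone bridge to the bridgeheads, and their loss sets C2, O6 and the doubly bonded oxygen free as carbon dioxide, `O=[C:2]=[O:6]`. O6-C2 rises to a double bond in that molecule. No new bond forms between atoms that were apart in the reactant. The rest of the change lies in the carbon skeleton: C8-C1 rises to a double bond, C4-C7 rises to a double bond, and C1-C4 drops to a single bond. The remaining product, `COC(=O)[C:8]1=[CH:1][CH:4]=[CH:7][C@H](C2CC2)C1`, is a cyclohexadiene with six ring atoms: C8, C1, C4, C7, the methine carbon and the methylene. Its two double bonds are joined through C1-C4, the ester group stands on the diene end C8, and the cyclopropyl group stands on the saturated carbon bonded to C7. Each of these two groups stays on the carbon that carried it in the reactant. The question for the path is how far C8-C2 and C7-O6 have each come at the saddle point.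

At B3LYP-D3(BJ)/def2-SVP in the gas phase: electronic energies, counted from the minimum at the reactant end of the path; a bond's progress is the share made of its change in Wiberg bond order between the path's two ends. The barrier comes to 28.7 kcal/mol, the reaction energy to -14.8 kcal/mol. The saddle point has C8-C2 at 1.84 Å (bond order 0.54) and C7-O6 at 2.13 Å (bond order 0.29). 54%: so far, on the mean, the two breaking bonds have come at the saddle point; over 246 steps of the class, computed alike, the median is 54%, and the middle eight tenths run from 53% to 55%: this step lies at that median. Halved at the median of their reaction energies, -9.5 kcal/mol, these steps show a median of 54% at the saddle points of the more downhill half and of 54% in the other half: within a point of each other: in this class the two halves do not part; this step is of the more downhill half. Its class beside two others computed alike, in the order of their median reaction energies; each gives that median and the median of how far the bonds have come at the saddle points: 92 steps of the kind a hydroboration of an alkyne by a free monomeric borane, boron and hydrogen adding to one side over four centres: -48.9 kcal/mol, 28%; this step's own class, 246 steps: -9.5 kcal/mol, 54%; 38 steps of the kind a [2,3] rearrangement of an allyl sulfinate to an allyl sulfone: +3.2 kcal/mol, 46%. Of every 100 steps of this step's class 0 have the bond in C8-C2's place further along at the saddle point, 100 the one in C7-O6's place, and in 0 the two are level or no call can be made; in this step C7-O6 is the further along. In this step's class the bonds have come within one point of the class's median in eight of ten or more of the steps: so much to allow for on a next step of the class. With the geometries unchanged, a better level, ωB97M-V/def2-TZVP, gives this step a barrier of 35.7 kcal/mol and a reaction energy of -10.1 kcal/mol. At ωB97M-V/def2-TZVP the median reaction energy for this step's class would be about -6 kcal/mol in place of -9.5 kcal/mol. At ωB97M-V/def2-TZVP the median reaction energy for the [2,3] rearrangement of an allyl sulfinate to an allyl sulfone would be about -11 kcal/mol in place of +3.2 kcal/mol, so over half of the steps counted for it are downhill, not uphill.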